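`C[S@:3](=[N:1]C(=O)C1CC1)[C:7](C)(C)[CH3:4]`

The sulfur S3 in `C[S@:3](=[N:1]C(=O)C1CC1)[C:7](C)(C)[CH3:4]` is drawn with three groups: a methyl group, a double bond to the nitrogen N1, and a tert-butyl group joined through its central carbon C7. The molecule is drawn neutral, with no formal charge on sulfur or nitrogen, and S3 is marked as a stereocentre. N1 carries a carbonyl group. The carbon of that carbonyl group stands on a cyclopropane ring. C7 holds three methyl groups, and one of them is C4, which bears the hydrogen H4. In this one step H4 moves from C4 to N1: H4-N1 forms and H4-C4 breaks. C7-S3 breaks in the same step, and the tert-butyl group leaves sulfur. That carbon fragment comes away as isobutene, `[CH2:4]=[C:7](C)C`, in which C4-C7 rises to a double bond. The other product, `C[S:3][NH:1]C(=O)C1CC1`, is an amide whose nitrogen carries a methylsulfanyl group: N1 now bears the former H4, and S3 is joined to N1 by a single bond.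

A card (the numbers of one class's reactions, counted together) of this reaction's class rests on 40 reactions that we have computed ourselves; each is, as drawn, a syn elimination of a sulfilimine over five centres, the nitrogen taking the beta hydrogen, giving an alkene and a sulfenamide; they all start from an N-acylsulfilimine with an ethyl group or a tert-butyl group on sulfur, or an N-sulfonylsulfilimine with an ethyl group or a tert-butyl group on sulfur. Energies are electronic energies at ωB97M-V/def2-TZVP//B3LYP-D3(BJ)/def2-SVP in the gas phase; a barrier counts from the minimum at the reactant end of the path. On the card the middle eight tenths of the barriers run from 30.0 kcal/mol to 35.7 kcal/mol, around a median of 33.9 kcal/mol. With each member left out in turn, the median of the others misses its barrier by 1.7 kcal/mol on the mean and comes within two kcal/mol for 70% of them. The other members' median gives this reaction 34.0 kcal/mol. The calculation on this reaction itself puts the barrier at 32.6 kcal/mol. This barrier lies inside the span in which eight of ten of the card's barriers lie. The estimate stands 1.4 kcal/mol too high, which is about as large as the 1.7 kcal/mol that the card errs by on the mean. At the saddle point, eight of ten of the card's reactions show H4-N1 at 1.40 Å to 1.47 Å; estimate 1.43 Å, calculation 1.46 Å; eight of ten of the card's reactions show H4-C4 at 1.25 Å to 1.30 Å; estimate 1.28 Å, calculation 1.26 Å; eight of ten of the card's reactions show C7-S3 at 2.39 Å to 2.55 Å; estimate 2.41 Å, calculation 2.49 Å.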